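`C[C:10](=[O:3])[C:8](C(F)F)=[C:7]=[O:4].CO[C:5]#[CH:6]>>CO[c:5]1[o:3][c:10](C)[c:8](C(F)F)[c:7](=[O:4])[cH:6]1`

`C[C:10](=[O:3])[C:8](c1cccnc1)=[C:7]=[O:4].CO[C:5]#[CH:6]>>CO[c:5]1[o:3][c:10](C)[c:8](-c2cccnc2)[c:7](=[O:4])[cH:6]1`

Taken from left to right as drawn, the one reaction is a [4+2] cycloaddition of an alpha-oxoketene with an alkyne to a 4H-pyran-4-one and so is the other.

One group separates the two reactions: the difluoromethyl member carries a difluoromethyl group on C8, and the 3-pyridyl member carries a 3-pyridyl group on that same atom. On the left-hand side of each member stand two molecules. One is the alpha-oxoketene, a chain in which C10 bears a methyl group and a double bond to O3, C10 is joined to C8, and C8 is doubly bonded to C7, which is doubly bonded to O4. The other is the alkyne, with a triple bond between C5, which bears a methoxy group, and C6, which bears a hydrogen. On the right-hand side stands one molecule, a six-membered ring of O3, C5, C6, C7, C8 and C10. That ring has two bonds that the left-hand side lacks: O3-C5 and C7-C6. No link between two atoms is gone. In the drawing, O3-C10 and C8-C7 drop to a single bond, C10-C8 rises to a double bond, and the triple bond C5-C6 becomes a double bond. On the left-hand side the changed group sits on C8, an atom whose bonds to C10 and C7 both change, and next to C7, one end of the new bond C7-C6. On the right-hand side it sits on the same atom, now a ring member between C10 and C7.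

The reaction energies compared are electronic ones, from the single level B3LYP-D3(BJ)/def2-SVP; lower means more negative or less positive, and a lower member is named only where the two differ by more than 1.0 kcal/mol; structures are not part of the comparison: reactants and products are the gas-phase ones in both media; one definition serves both members: right-hand side less left-hand side, taken between the separate, relaxed molecules of the two sides.

The difluoromethyl member has a reaction energy of -78.8 kcal/mol in the gas phase, the 3-pyridyl member one of -76.9 kcal/mol, so that the difluoromethyl member lies 1.9 kcal/mol lower.

In a conductor-like polarizable continuum model of acetonitrile the reaction energy of the difluoromethyl member is -77.9 kcal/mol and that of the 3-pyridyl member -77.4 kcal/mol: too close to call, the difference being 0.5 kcal/mol.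

Subtracting the difluoromethyl member's reaction energy from the 3-pyridyl member's gives the energy of a formal exchange: the 3-pyridyl member's reaction forwards, the difluoromethyl member's backwards.

The step from the gas phase to the conductor-like model of acetonitrile changes the reaction energy of the difluoromethyl member by +0.9 kcal/mol and that of the 3-pyridyl member by -0.5 kcal/mol; that takes the difference from +1.9 kcal/mol to +0.5 kcal/mol: a change of 1.4 kcal/mol.

From 229 reactions of this class 333 pairs were formed and counted: by size, reaction energies shift by 0.9 kcal/mol in the median and differences change by 0.4 kcal/mol; eight in ten differences change by no more than 1.1 kcal/mol; ranking is possible in the gas phase for 217 pairs: in the conductor-like model of acetonitrile the ranking comes out the same in 196, opposite in 1, too close to call in 20; that count includes this pair.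

For one more pair from the class, the difference in the conductor-like model of acetonitrile can be put equal to the one in the gas phase, a rule that is off by 1.1 kcal/mol or less eight times out of ten; of the 217 ranked pairs the ranking survives in 196; for a single reaction energy the median shift is 0.9 kcal/mol, two times the difference's 0.4 kcal/mol or more; the 1.1 kcal/mol reflects how the differences scatter, not how accurate the continuum model is.

In this pair the difference changes by 1.4 kcal/mol, outside the rule's 1.1 kcal/mol; in the gas phase the lower reaction energy belongs to the difluoromethyl member; in the conductor-like model of acetonitrile the call is too close.

How often such an estimate holds was counted on some computed cases of the class; for further cases it may hold less often.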